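`C[C:9]#[N+:2][O-:8].CO[C:7]1=[CH:1]CCCC1=O`

Before any number is quoted, what is the thing the number belongs to? The bonds change in a ring of five atoms: C9, N2 and O8 from `CC#[N+][O-]`, and C1 and C7 from `COC1=CCCCC1=O`. Written with labels, the step is `C[C:9]#[N+:2][O-:8].CO[C:7]1=[CH:1]CCCC1=O>>CO[C@@:7]12C(=O)CCC[C@@H:1]1[C:9](C)=[N:2][O:8]2`. Two bonds form, C9-C1 and O8-C7. C9-N2, drawn triple in the reactant, drops to a double bond. C1-C7, the ring double bond that carries the methoxy group on C7, drops to a single bond. The product `CO[C@:7]12[O:8][N:2]=[C:9](C)[C@H:1]1CCCC2=O` holds the new ring beside the old carbocycle, with C1 and C7 as the shared atoms.

So much can be read from the drawing. How high is the saddle point, and above what? A height needs a convention, and here energies are given in electronic energy at ωB97M-V/def2-TZVP//B3LYP-D3(BJ)/def2-SVP in the gas phase, unless something else is named, and a barrier is counted from the separated molecules. On that convention the calculation finds an 11.2 kcal/mol barrier in electronic energy above the separated molecules at ωB97M-V/def2-TZVP//B3LYP-D3(BJ)/def2-SVP in the gas phase.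

Is that the only place to count from? Where else can the count begin when two molecules meet? For the same saddle point the computed value is then a 15.0 kcal/mol barrier in electronic energy above the complex of the two partners at ωB97M-V/def2-TZVP//B3LYP-D3(BJ)/def2-SVP in the gas phase. How far apart do the two zeros lie at the level of the geometry itself? There, counted from the complex of the two partners the barrier in electronic energy at B3LYP-D3(BJ)/def2-SVP in the gas phase is 7.0 kcal/mol higher than counted from the separated molecules. The depth of the complex is no sharp number here: in a double-zeta basis close partners borrow each other's basis functions, and that lowers both the complex and the transition state by a few kcal/mol against the separated molecules.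

The next thing to know is what the method does to the height when nothing in the structures is allowed to move. Set side by side, with the saddle point and the minima on both sides kept as optimised at B3LYP-D3(BJ)/def2-SVP, the barrier in electronic energy above the separated molecules in the gas phase comes to 4.6 kcal/mol at B3LYP-D3(BJ)/def2-SVP, 8.5 kcal/mol at B3LYP-D3(BJ)/def2-TZVP, 9.3 kcal/mol at ωB97X-D/def2-SVP, 13.4 kcal/mol at ωB97X-D/def2-TZVP and 11.2 kcal/mol at ωB97M-V/def2-TZVP. Against the geometry's own level each change can be read singly. With the functional kept and the basis exchanged, going from B3LYP-D3(BJ)/def2-SVP to B3LYP-D3(BJ)/def2-TZVP//B3LYP-D3(BJ)/def2-SVP, in electronic energy in the gas phase, raises the barrier, counted from the separated molecules, by 3.9 kcal/mol. With the basis kept and the functional exchanged, going from B3LYP-D3(BJ)/def2-SVP to ωB97X-D/def2-SVP//B3LYP-D3(BJ)/def2-SVP, in electronic energy in the gas phase, raises the barrier, counted from the separated molecules, by 4.8 kcal/mol. With both exchanged, going from B3LYP-D3(BJ)/def2-SVP to ωB97X-D/def2-TZVP//B3LYP-D3(BJ)/def2-SVP, in electronic energy in the gas phase, raises the barrier, counted from the separated molecules, by 8.8 kcal/mol.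

What remains is the medium, and the question is what a continuum around the molecules does to the same count. For one model of toluene, going from the gas phase to a conductor-like polarizable continuum model of toluene at B3LYP-D3(BJ)/def2-SVP, in electronic energy, raises the barrier, counted from the separated molecules, by 2.0 kcal/mol. Does the other model of that solvent give the same shift? In the computed energies, going from the gas phase to the SMD (solvation model based on density) continuum model of toluene at B3LYP-D3(BJ)/def2-SVP, in electronic energy, raises the barrier, counted from the separated molecules, by 3.0 kcal/mol. For acetonitrile, going from the gas phase to a conductor-like polarizable continuum model of acetonitrile at B3LYP-D3(BJ)/def2-SVP, in electronic energy, raises the barrier, counted from the separated molecules, by 3.6 kcal/mol. And with the second model, going from the gas phase to the SMD (solvation model based on density) continuum model of acetonitrile at B3LYP-D3(BJ)/def2-SVP, in electronic energy, raises the barrier, counted from the separated molecules, by 3.6 kcal/mol.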